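How far along its path does the saddle point of this step lie, and where does that place it among steps of its own kind?

Start at the reactant end of the path, before any bond has started to change. Two separate molecules stand there, and the whole step is drawn as `C[c:9]1[n:2][cH:3][cH:7][n:8][n:10]1.CC(C)/[CH:1]=[CH:5]/[N+](=O)[O-]>>CC(C)[C@H:1]1[C@:9]2(C)[N:2]=[CH:3][C@@H:7]([N:8]=[N:10]2)[C@@H:5]1[N+](=O)[O-]`. The step drawn here, read from left to right, is a Diels-Alder reaction of an azine with an alkene.

The azine is `C[c:9]1[n:2][cH:3][cH:7][n:8][n:10]1`, a six-membered ring that runs C9, N2, C3, C7, N8, N10 and back to C9. Three of its six ring atoms are nitrogen, and N8 and N10 are neighbours. The alkene is `CC(C)/[CH:1]=[CH:5]/[N+](=O)[O-]`, a chain whose double bond joins C1 and C5.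

Now look at what sits on the four carbons that react. C9 carries a methyl group and stands between two ring nitrogens, N2 and N10. C7 carries a hydrogen and has N8 on one side and C3 on the other, and C3 carries a hydrogen of its own. C1 carries an isopropyl group and one hydrogen. C5 carries a nitro group and one hydrogen, and the nitrogen of that group is bonded directly to this reacting carbon.

Two bonds form: C9-C1 and C7-C5. The methyl-bearing carbon of the ring meets the isopropyl-bearing carbon of the alkene, and the ring carbon with the hydrogen meets the nitro-bearing carbon. As drawn, no bond breaks outright, and the remaining bonds on the list change their order. C1-C5 drops to a single bond. C9-N10, N8-C7, C9-N2 and C3-C7 each drop to a single bond as well. N10-N8 rises to a double bond, and N2-C3 rises to a double bond.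

That brings us to the product end of the path, `CC(C)[C@@H:1]1[C@@H:5]([N+](=O)[O-])[C@H:7]2[CH:3]=[N:2][C@:9]1(C)[N:10]=[N:8]2`. C9 now bears the methyl group, C1, N2 and N10, and it carries no hydrogen. C7 keeps its hydrogen and is bonded to C3, N8 and C5. Three bridges of two atoms each link C9 and C7: N2 and C3, N10 and N8, C1 and C5. The isopropyl group stays on C1, and the nitro group stays on C5.

A bond's progress is the share made of its change in Wiberg bond order from end to end of the path; the energies, electronic, in the gas phase, at B3LYP-D3(BJ)/def2-SVP, count from the complex of the two partners. 28.0 kcal/mol is the barrier, -2.4 kcal/mol the reaction energy. At the saddle point C9-C1 measures 2.16 Å (bond order 0.39) and C7-C5 measures 2.06 Å (bond order 0.44). The 210 steps of its class, computed alike, have a median of 42% for how far the two forming bonds have come at the saddle point, and eight of ten lie between 39% and 44%; here it is 45% on the mean: this step lies at the upper edge of that span, within a point of its end. Cut in two at their median reaction energy, -7.0 kcal/mol, these steps part so: the more downhill half has its saddle points at a median of 41%, the other half at 43%: in this class the bonds have come less far at the saddle points of the more downhill steps; this step is of the less downhill half. Beside two other classes computed alike, from the most downhill on, each with its median reaction energy and the median of how far the bonds have come at its saddle points: a 1,3-dipolar cycloaddition of an azomethine imine to an alkyne, 57 steps: -58.7 kcal/mol, 24%; a rearrangement of an isocyanide to a nitrile, 195 steps: -19.3 kcal/mol, 61%; this step's class, 210 steps: -7.0 kcal/mol, 42%. Within 3 points of the median of this step's class: there lie eight of ten or more of its steps, and so much a next step of the class has to allow for; less far the more downhill that next step is. For steps of this kind the more reliable ωB97M-V/def2-TZVP puts the reaction energy about 6 kcal/mol lower than B3LYP-D3(BJ)/def2-SVP does, which would make it about -8 kcal/mol for this step. At ωB97M-V/def2-TZVP the median reaction energy for this step's class would be about -13 kcal/mol in place of -7.0 kcal/mol.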